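Which bonds have to be made and broken between the named atoms in `CC[CH:8](N)[NH:3][CH3:4]>>CC[C-:8](N)[NH+:3]=[CH2:4].[H][H]`? Sorted by what happens to the bonds, this step stands with steps that start from one molecule, from two public data sets, recomputed at one level, in which likewise a hydrogen-hydrogen bond forms, two carbon-hydrogen bonds break and a carbon-nitrogen single bond becomes a double bond. The sorting looks at the changing bonds and at which of them share an atom, at nothing beyond in the molecule; the members hold up to 7 non-hydrogen atoms. H8-H4 forms, C8-H8 breaks and C4-H4 breaks. The new bond joins two hydrogen atoms that start on different carbons of the single reactant molecule `CC[CH:8](N)[NH:3][CH3:4]`. That molecule is a saturated amine with two nitrogen atoms on one carbon. C8 is that carbon: it bears an ethyl group, a primary amino group, the secondary nitrogen N3 and the hydrogen H8. N3 bears one hydrogen of its own and links C8 to C4. C4 is a methyl carbon, and H4 is one of its three hydrogens. The two carbons that give up a hydrogen are both bonded to N3, and the chain H8, C8, N3, C4, H4 runs through that nitrogen. On the product side stand two species. One is molecular hydrogen, `[H][H]`, built from H8 and H4. The other is `[CH2:4]=[NH+:3][C-:8](N)CC`, in which C4 is drawn as a methylene end with a double bond to N3, N3 bears a formal positive charge, and C8 bears a formal negative charge in place of H8. Both barriers count from the minimum at the reactant end of the path, at B3LYP-D3(BJ)/def2-SVP in the gas phase, with geometries and harmonic frequencies of that level; in this class one molecule passes through the saddle point. The energy that vibrations keep at absolute zero, the zero-point energy, differs between starting point and saddle point: that difference is added to the electronic barrier. This step's barrier: 60.8 kcal/mol in electronic energy, 55.5 kcal/mol with zero-point energy; the correction is -5.3 kcal/mol. Among 40 steps of this class the correction runs from -6.4 kcal/mol to -5.3 kcal/mol in four cases of five, with -6.0 kcal/mol as its median; the step told here lies at the upper end of that range. With only the electronic barrier of a further step in hand: take off 6.0 kcal/mol, keep 0.7 kcal/mol as margin; at least four of five counted steps lay inside. 60.8 kcal/mol less 6.0 kcal/mol leaves 54.8 kcal/mol; computed: 55.5 kcal/mol; the gap, 0.7 kcal/mol, lies inside the margin. B3LYP-D3(BJ)/def2-SVP puts this step's electronic barrier too low: on the same geometries ωB97M-V/def2-TZVP gives 69.3 kcal/mol.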